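`C[C:1]1=[C:4](C)N1.C[CH2:6]C`

The bonds to make and break, C1-C6, C4-H6 and C6-H6, are read off this drawing: `C[C:1]1=[C:4](C)N1.C[CH2:6]C>>C[C:1]1([CH:6](C)C)N[CH:4]1C`. The class of this step gathers steps that start from two molecules, drawn from a public data set and recomputed alike, in each of which, as here, a carbon-carbon bond forms, a carbon-hydrogen bond forms, a carbon-hydrogen bond breaks and a carbon-carbon double bond becomes a single bond. The class takes in which changing bonds share an atom and leaves out all else in a structure; in size the members go up to 10 non-hydrogen atoms. One partner, `C[C:1]1=[C:4](C)N1`, is a three-membered ring of one nitrogen and two carbons, C1 and C4, and these two carbons are joined to each other by a double bond. Each of them carries a methyl group, and the nitrogen, bonded to both, carries a hydrogen. The other partner is propane, `C[CH2:6]C`. Its middle carbon, C6, carries two methyl groups and two hydrogens, and one of those hydrogens is H6. The step adds a carbon-hydrogen bond of propane across the double bond of the ring. C6-H6 breaks, and H6 ends up on C4, where the new bond C4-H6 forms. C6 is joined to the other ring carbon as C1-C6 forms, and C1-C4 drops to a single bond. At the saddle point C1, C4, H6 and C6 form a ring of four atoms. The product, `C[CH:6](C)[C:1]1(C)N[CH:4]1C`, has a three-membered ring with no double bond: C1 now bears an isopropyl group through C6 beside its methyl group, and C4 bears the former H6 beside its methyl group. Geometries from B3LYP-D3(BJ)/def2-SVP; on them electronic energies in the gas phase, barriers from the separated molecules. Between M06-2X/def2-TZVP and ωB97M-V/def2-TZVP this step's barrier moves by -1.6 kcal/mol: from 70.7 kcal/mol to 69.1 kcal/mol. For that change the class's median is -0.3 kcal/mol over 86 steps computed alike; eight of ten lie between -1.8 kcal/mol and +0.8 kcal/mol; this step lies inside that span. In the median the class hardly moves, by -0.3 kcal/mol: what matters is the allowance; the barrier at ωB97M-V/def2-TZVP of a next step computed alike is estimated by its barrier at M06-2X/def2-TZVP with the class's median added, give or take 1.5 kcal/mol: in the class itself that held for eight of ten or more of the steps. This step's own two misses: 1.6 kcal/mol with nothing added, 1.3 kcal/mol with the median added (70.4 kcal/mol against 69.1 kcal/mol); the second is within the allowance. This step is one of the 86 steps counted.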